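For the step drawn below, where along its path does the saddle point lie, how does that go with the reaction energy inside its class and from class to class, and does this step go with its class? At the reactant end of the path, before any bond has started to change, there is one molecule, `N#CC[C@H]1COC1=O`, and the reaction as drawn, with labels on the reacting atoms, runs `N#CC[C@H:5]1[CH2:4][O:2][C:9]1=O>>N#CC[CH:5]=[CH2:4].O=[C:9]=[O:2]`. The step drawn here, read from left to right, is a loss of carbon dioxide from a beta-lactone ([2+2] cycloreversion to an alkene). The reactant holds one ring, and that ring has four members. Going round it, C5 is bonded to C4, C4 to O2, O2 to C9, and C9 back to C5. Each of these bonds is drawn single. C9 is the carbonyl carbon of the lactone: besides O2 and C5 it carries a doubly bonded oxygen outside the ring, and that oxygen bears no label. O2 is the ring oxygen and carries nothing beyond its two ring bonds. C4 is a methylene carbon with two hydrogens and no other group. C5 is the one substituted ring carbon. It carries one hydrogen and a cyanomethyl group, and it is a stereocentre as drawn. The cyano group stands one methylene away from C5, and none of its bonds is among those that change. Four bonds change, all of them in the ring. C5-C9 breaks, and C4-O2 breaks. C5-C4 rises to a double bond, and O2-C9 rises to a double bond. The two breaking bonds share no atom, so the ring parts into two pairs of atoms: C5 stays with C4, and O2 stays with C9. On the product side stand two molecules. One is `[CH2:4]=[CH:5]CC#N`, an alkene in which C5 and C4 are the doubly bonded carbons. C4 is now a terminal methylene, and C5 keeps its hydrogen and the cyanomethyl group, so the stereocentre at C5 is gone. The other is `O=[C:9]=[O:2]`, carbon dioxide, in which C9 is the central carbon, with O2 on one side and the former carbonyl oxygen on the other. The five carbons of the reactant divide four to one between the products. Both oxygens end on C9, and the nitrogen stays in the alkene. Counted from the minimum at the reactant end of the path, the energies are electronic, at B3LYP-D3(BJ)/def2-SVP in the gas phase; how far a bond has come is measured by the share made of its change in Wiberg bond order from end to end of the path. This step's barrier is 40.3 kcal/mol and its reaction energy -14.8 kcal/mol. The saddle point has C5-C9 at 1.84 Å (bond order 0.49) and C4-O2 at 2.07 Å (bond order 0.26). At the saddle point the two breaking bonds have come 59% of their way on the mean; its class, 142 steps computed alike, has a median of 59%, with eight of ten from 57% to 60%: this step lies at that median. Cut in two at their median reaction energy, -14.7 kcal/mol, these steps stand so: the more downhill half has its saddle points at a median of 59%, the other half at 59%: within a point of each other: in this class the two halves do not part; this step is of the more downhill half. Taken class by class, 87 classes computed alike: the classes' saddle points lie at a median of 27% in the third with the most downhill median reaction energies (-107.9 kcal/mol to -31.5 kcal/mol), 39% in the middle third, 51% in the third at the uphill end (-9.5 kcal/mol to +39.7 kcal/mol); this step's class, at -14.7 kcal/mol, belongs to the middle third; for related steps textbooks know this direction, the more downhill the earlier the saddle point, as the Hammond postulate. In 0 of every 100 steps of this step's class the bond that stands in C5-C9's place is further along at the saddle point than the one in C4-O2's, in 98 the other way round; in 2 the two are level or no call can be made; in this step C4-O2 is the further along. In this step's class the bonds have come within 2 points of the class's median in eight of ten or more of the steps: so much to allow for on a next step of the class.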